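What can be read off before any energy is known? The drawing comes first: `CCC[C:9](=O)[O:1]/[C:6](C)=[CH:4]\[C:2](CC)=[O:5]>>CCC[C:9](=O)[O:5]/[C:2](CC)=[CH:4]\[C:6](C)=[O:1]`. C9, the carbonyl carbon of a butanoyl group, sits on O1. O1 sits on C6, which also bears a methyl group and is double-bonded to C4. C4 carries one hydrogen and is joined to C2, which bears an ethyl group and the ketone oxygen O5.

The step drawn here, read from left to right, is a 1,5-shift of an acyl group between the two oxygens of an enol ester of a 1,3-dicarbonyl compound.

Which bonds have to change? As drawn, O5-C9 forms and O1-C9 breaks. C2-C4 rises to a double bond, and so does C6-O1. O5-C2 drops to a single bond, and so does C4-C6.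

What height might anyone expect from the structures alone? The forecaster reasoned that the framework holds the attacking oxygen near the ester carbon. It expected a price all the same: the ester carbonyl would have to pyramidalize and the conjugation of the enone would be partly disrupted.

And what of the balance between the two sides? The forecaster reasoned that only one exchange mattered: which alkyl group sits on the ketone carbon. It expected a ketone carbon to be slightly better stabilized by the larger alkyl group than an enol ester carbon, so the product should be marginally less stable. It expected a reaction close to thermoneutral with a very slight lean uphill.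

Before any number can mean anything, its terms have to be fixed: the level is ωB97M-V/def2-TZVP//B3LYP-D3(BJ)/def2-SVP in the gas phase and the energies are given in electronic energy, unless something else is named; a barrier is counted from the reactant at its lowest located minimum.

How high, then, is the saddle point? The calculation arrives at a barrier of 15.0 kcal/mol in electronic energy above the reactant at its lowest located minimum at ωB97M-V/def2-TZVP//B3LYP-D3(BJ)/def2-SVP in the gas phase. The blind forecast of 27.0 kcal/mol for the barrier in electronic energy above the reactant at its lowest located minimum at ωB97M-V/def2-TZVP//B3LYP-D3(BJ)/def2-SVP in the gas phase was 12.0 kcal/mol too high.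

Does the figure depend on where the count begins? The path has a reactant end of its own. Counted from there, the saddle point carries a barrier of 14.8 kcal/mol in electronic energy above the minimum at the reactant end of the path at ωB97M-V/def2-TZVP//B3LYP-D3(BJ)/def2-SVP in the gas phase.

What happens when the same geometries are taken to other levels? The barrier in electronic energy above the reactant at its lowest located minimum in the gas phase, always with the saddle point and the minima on both sides as optimised at B3LYP-D3(BJ)/def2-SVP, comes to 13.4 kcal/mol at B3LYP-D3(BJ)/def2-SVP, 12.6 kcal/mol at B3LYP-D3(BJ)/6-31G(d), 17.2 kcal/mol at M06-2X/6-311+G(d,p), 12.8 kcal/mol at PBE0-D3(BJ)/def2-TZVP and 15.0 kcal/mol at ωB97M-V/def2-TZVP. Each of these can be set against the level of the geometries. For the first comparison, in electronic energy in the gas phase, the change from B3LYP-D3(BJ)/def2-SVP to B3LYP-D3(BJ)/6-31G(d)//B3LYP-D3(BJ)/def2-SVP moves the barrier, counted from the reactant at its lowest located minimum, by 0.8 kcal/mol, which counts as about the same. Next, in electronic energy in the gas phase, the change from B3LYP-D3(BJ)/def2-SVP to PBE0-D3(BJ)/def2-TZVP//B3LYP-D3(BJ)/def2-SVP moves the barrier, counted from the reactant at its lowest located minimum, by 0.6 kcal/mol, which counts as about the same. In the remaining comparison, in electronic energy in the gas phase, the change from B3LYP-D3(BJ)/def2-SVP to M06-2X/6-311+G(d,p)//B3LYP-D3(BJ)/def2-SVP raises the barrier, counted from the reactant at its lowest located minimum, by 3.7 kcal/mol.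

Where does the step lead?

The separate molecules give a 0.5 kcal/mol reaction energy in electronic energy between the separate, relaxed molecules of the two sides at ωB97M-V/def2-TZVP//B3LYP-D3(BJ)/def2-SVP in the gas phase. The blind forecast of 0.5 kcal/mol for the reaction energy in electronic energy between the separate, relaxed molecules of the two sides at ωB97M-V/def2-TZVP//B3LYP-D3(BJ)/def2-SVP in the gas phase was exactly right, which counts as a hit. The path's ends give a 1.4 kcal/mol reaction energy in electronic energy between the minima at the two ends of the path at ωB97M-V/def2-TZVP//B3LYP-D3(BJ)/def2-SVP in the gas phase. A second level gives a 1.6 kcal/mol reaction energy in electronic energy between the minima at the two ends of the path at B3LYP-D3(BJ)/def2-SVP in the gas phase.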